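What can be read off before any energy is known? The fluoro member is drawn as `F[C:6]([CH:1]=[CH2:3])=[CH2:2].c1cncc(C[CH:8]=[O:4])c1>>F[C:6]1=[CH:1][CH2:3][O:4][C@@H:8](Cc2cccnc2)[CH2:2]1`, and the bromo member as `Br[C:6]([CH:1]=[CH2:3])=[CH2:2].c1cncc(C[CH:8]=[O:4])c1>>Br[C:6]1=[CH:1][CH2:3][O:4][C@@H:8](Cc2cccnc2)[CH2:2]1`. The two differ only in the halogen on C6. C6 forms neither of the two new bonds, yet it stands next to C2, which forms the new bond C2-C8 to the carbonyl carbon of the aldehyde. At the other end of the diene, C3 forms the new bond C3-O4 to the carbonyl oxygen, and the product holds a ring of six atoms. In the same step C2-C6 drops to a single bond, C1-C3 drops to a single bond, C6-C1 rises to a double bond and C8-O4 drops to a single bond.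

From the structures alone, what might a halogen on that carbon do to the barrier? The forecaster reasoned that fluorine would pull density out of the diene and reduce its donor ability. The forecaster thought that the lone-pair donation of fluorine would be largely cancelled by this withdrawal. The forecaster expected bromine to withdraw less. It reasoned that the bromo diene should be the better nucleophile and should reach its transition state with the lower barrier. The forecaster expected the effect to be attenuated with the halogen one carbon removed from the forming bond, and it guessed a value for the gap between the members.

The level is ωB97M-V/def2-TZVP//B3LYP-D3(BJ)/def2-SVP in the gas phase, the energies are given in electronic energy and a barrier is counted from the separated molecules, unless something else is named. On the order of the two members, the blind forecast that the bromo member would have the lower barrier does not hold: the barrier in electronic energy above the separated molecules at ωB97M-V/def2-TZVP//B3LYP-D3(BJ)/def2-SVP in the gas phase for the fluoro member, 22.5 kcal/mol, is lower than that for the bromo member, 23.7 kcal/mol. The blind forecast of 1.2 kcal/mol for the gap by which the bromo member would lie below the other, both barriers taken in electronic energy above the separated molecules at ωB97M-V/def2-TZVP//B3LYP-D3(BJ)/def2-SVP in the gas phase, came out 2.4 kcal/mol too large. Put as a single difference between the halogens, the barrier in electronic energy above the separated molecules at ωB97M-V/def2-TZVP//B3LYP-D3(BJ)/def2-SVP in the gas phase of the fluoro member lies 1.2 kcal/mol below that of the bromo member.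

Does the order hang on the choice of method? The barrier in electronic energy above the separated molecules at B3LYP-D3(BJ)/def2-SVP in the gas phase for the bromo member, 17.6 kcal/mol, is higher than that for the fluoro member, 16.3 kcal/mol.

What, then, differs at the saddle points themselves? The bond orders are of Wiberg's kind, in the IAO basis and the charges are IAO charges, at B3LYP-D3(BJ)/def2-SVP. The halogen stands next to C2. The bonds to ask about are C2-C8, then C3-O4, and with them the charges on the atoms that take new bonds. The two members are about the same in the share of its change in bond order that C2-C8 has made, the share of its change in bond order that C3-O4 has made, the charge on C3, the charge on C8 and the charge on O4, all at the transition state.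

Where along the path do the two saddle points stand? The transition state is central in both members. And where does the step end? The reaction energy in electronic energy between the separate, relaxed molecules of the two sides at ωB97M-V/def2-TZVP//B3LYP-D3(BJ)/def2-SVP in the gas phase for the fluoro member, -29.0 kcal/mol, is higher than that for the bromo member, -30.4 kcal/mol.

Then C2 itself, the atom next to the halogen: the charge on C2 at the transition state of the bromo member, -0.30 e, is more positive than that at the transition state of the fluoro member, -0.34 e.

Does the charge on C2 go along with the barrier here?

In this pair the lower barrier in electronic energy above the separated molecules at ωB97M-V/def2-TZVP//B3LYP-D3(BJ)/def2-SVP in the gas phase goes with the more negative charge on C2 at the transition state.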